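`[CH2:2]=[CH:1][CH:7]=[CH2:3].C[N:8]=[O:4]`

Both reactions join a diene to the nitroso compound `C[N:8]=[O:4]`, whose N8 carries a methyl group. C2-N8 forms at one end of the diene and C3-O4 at the other, so a six-membered ring closes. In the hydrogen member the diene is `[CH2:2]=[CH:1][CH:7]=[CH2:3]`, and C2 bears two hydrogens. In the acetoxy member the diene is `[CH2:3]=[CH:7]/[CH:1]=[CH:2]/OC(C)=O`, and an acetoxy group replaces one of those hydrogens. The one change therefore sits directly on an atom that gains a new bond, while C3 stays as it is.

The forecaster reasoned that the nitroso partner would be a strongly electrophilic reactant. It reasoned that the ester-bound oxygen would donate through its lone pair and make the diene a better nucleophile. The forecaster thought that the larger coefficient induced at C3 would pair poorly with O4 and that part of the activation would be lost. It also expected the forming carbon bearing both nitrogen and oxygen to gain stabilization. The forecaster concluded that the acetoxy member would have the lower barrier and that the lost activation would trim the gap.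

Barriers are counted from the separated molecules; unless something else is named they are given in electronic energy, in the gas phase, at ωB97M-V/def2-TZVP//B3LYP-D3(BJ)/def2-SVP. The blind forecast that the acetoxy member would have the lower barrier holds: the barrier in electronic energy above the separated molecules at ωB97M-V/def2-TZVP//B3LYP-D3(BJ)/def2-SVP in the gas phase for the hydrogen member, 21.9 kcal/mol, is higher than that for the acetoxy member, 20.2 kcal/mol. As for the size of the gap, the blind forecast of 1.5 kcal/mol for the gap by which the acetoxy member would lie below the other, both barriers taken in electronic energy above the separated molecules at ωB97M-V/def2-TZVP//B3LYP-D3(BJ)/def2-SVP in the gas phase, came out 0.2 kcal/mol too small, which counts as a hit. In the calculation, the barrier in electronic energy above the separated molecules at ωB97M-V/def2-TZVP//B3LYP-D3(BJ)/def2-SVP in the gas phase of the acetoxy member lies 1.7 kcal/mol below that of the hydrogen member.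

Each transition state comes next, with the reacting atoms in a ring of six atoms on the exo path. The charges are IAO charges and the bond orders are of Wiberg's kind, in the IAO basis, at B3LYP-D3(BJ)/def2-SVP. The transition state is early in both members. The bond at the changed carbon is C2-N8. Here the calculation finds that the two members are about the same in the C2-N8 distance, the charge on C3 and the charge on O4, all at the transition state. The atom C2 itself carries a different charge: the charge on C2 at the transition state of the hydrogen member, -0.22 e, is more negative than that at the transition state of the acetoxy member, 0.10 e. At its bonding partner, the charge on N8 at the transition state of the acetoxy member, 0.03 e, is more negative than that at the transition state of the hydrogen member, 0.06 e.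

The other new bond, C3-O4, lies at the far end of the diene. In the optimised structures, C3-O4 at the transition state of the acetoxy member, 2.21 Å, is shorter than that bond at the transition state of the hydrogen member, 2.29 Å. For the hydrogen member's own pair of bonds, at the transition state of the hydrogen member, C3-O4 is less advanced than C2-N8.

The computed step ends at the rings `CC(=O)O[C@H]1C=CCON1C` and `CN1CC=CCO1`, and the reaction energy in electronic energy between the separate, relaxed molecules of the two sides at ωB97M-V/def2-TZVP//B3LYP-D3(BJ)/def2-SVP in the gas phase for the acetoxy member, -38.2 kcal/mol, is lower than that for the hydrogen member, -35.2 kcal/mol.

And the C3-O4 distance at the transition state, how does it stand beside the barrier?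

In this pair the lower barrier in electronic energy above the separated molecules at ωB97M-V/def2-TZVP//B3LYP-D3(BJ)/def2-SVP in the gas phase goes with the shorter C3-O4 distance at the transition state.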